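Picture what the forecaster had on the desk: two drawn molecules, the list of bonds that change, and the question. It had no geometry, no energy and no bond order from any calculation. You are in the same seat for the next few minutes, so look at the drawings with me.

To fix the names, partner A is `[CH2:5]=[CH:4]/[CH:9]=[CH:1]/C`, which bears C1, C4, C5 and C9, and partner B is `[CH2:6]=[CH:3]C(=O)OC`, which bears C3 and C6. In partner A a methyl group stands on C1, and C5 is a methylene end. In partner B the ester group stands on C3, and C6 is a methylene end. What has to happen? C5-C6 forms and C1-C3 forms, so a ring closes. In the drawn product C4-C9 rises to a double bond, while C5-C4, C9-C1 and C6-C3 each drop to a single bond. The product is `COC(=O)[C@H]1CCC=C[C@@H]1C`, a six-membered carbocycle that carries the methyl group and the ester group on neighbouring carbons.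

How did the forecaster get from there to its guesses? The forecaster reasoned that the methyl group pushes the largest coefficient of the four-carbon partner to the far end, C5. It reasoned likewise that the ester group pulls the largest coefficient of the alkene to the unsubstituted C6. The bond between these two ends should therefore be the shorter one at the saddle point. The forecaster expected the bond between the two substituted carbons, C1 and C3, to stay long. On the barrier, the forecaster judged that the four-carbon partner would donate and the ester-bearing partner would accept, with both only mildly activated and the exo arrangement offering no extra help. It expected a moderate height from that. The forecaster thought both forming bonds would still be long against finished single bonds, with little bond order transferred, and it concluded that the transition state should lie early.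

Now the optimised saddle point, exo and with the ester carbonyl group s-cis to the C6-C3 double bond, where the reacting atoms form a ring of six. Where do the two methylene ends stand? The structure has a C5-C6 distance of 2.05 Å at the transition state. On that distance, the forecast of 2.10 Å for C5-C6 came out 0.05 Å too long, which counts as a hit. And the two substituted carbons? Between them the geometry shows a C1-C3 distance of 2.53 Å. The forecast of 2.45 Å for C1-C3 came out 0.08 Å too short, which counts as a hit. For scale, you can set beside these a C5-C6 distance of 1.53 Å at the product end of the path and a C1-C3 distance of 1.55 Å.

How far has the bonding itself come? A convention is needed here: by bond order is meant the Wiberg bond order in the IAO basis, by charge the IAO charge, at B3LYP-D3(BJ)/def2-SVP. With that settled, C5-C6 has made 46% of its change in bond order at the transition state, and C1-C3 has made 25% of its change in bond order. You can also ask for the pair as a whole: on average the two forming bonds stand at 35% of their change in bond order. Concerning the position of the saddle point along the path, the blind forecast that the transition state would be early holds: this is an early transition state.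

That leaves the height. Another convention comes before any energy: barriers are counted from the separated molecules; unless something else is named they are given in electronic energy, in the gas phase, at ωB97M-V/def2-TZVP//B3LYP-D3(BJ)/def2-SVP. How does the functional matter on the fixed geometry? You see it when the levels stand side by side: with the saddle point and the minima on both sides kept as optimised at B3LYP-D3(BJ)/def2-SVP, the barrier in electronic energy above the separated molecules in the gas phase comes to 9.0 kcal/mol at B3LYP-D3(BJ)/def2-SVP, 10.1 kcal/mol at PBE0-D3(BJ)/def2-TZVP, 13.1 kcal/mol at ωB97X-D/def2-SVP, 16.8 kcal/mol at ωB97X-D/def2-TZVP and 16.5 kcal/mol at ωB97M-V/def2-TZVP. As for the barrier, the blind forecast of 18.5 kcal/mol for the barrier in electronic energy above the separated molecules at ωB97M-V/def2-TZVP//B3LYP-D3(BJ)/def2-SVP in the gas phase came out 2.0 kcal/mol too high, which counts as a hit.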